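Student: When this diene closes to the cyclobutene, where on the path does the top sit, and how high is it?

Start with what is drawn. The reactant is `N/[CH:5]=[CH:2]/[C:6](N)=[CH:4]\O`. Its carbon chain runs C5, C2, C6, C4. An amino group sits on the end atom C5, a hydroxy group on the other end atom C4, and a second amino group on the inner atom C6; C2 carries only hydrogen. The product is `N[CH:5]1[CH:4](O)[C:6](N)=[CH:2]1`, a ring of four carbons in which the hydroxy carbon and one amino carbon are saturated neighbours. Reading one drawing against the other gives the changes. C4-C5 forms. C6-C4 drops to a single bond, and so does C2-C5. C6-C2 rises to a double bond. At the transition state the reacting atoms form a ring of four atoms.

What would one say with only these drawings in hand? The forecaster reasoned that a conjugated diene would be traded for a small ring with a single double bond, so that the product should be the less stable side. From that it reasoned that the transition state should be late. The forecaster thought that the loss of conjugation and the twisting of the chain ends should make the climb costly. It reasoned that only a single new bond is made, so the path should run in one stage.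

Now walk along the computed path, with your eye on the distance between the two chain ends. Two conventions come before any number. On energies: unless something else is named, an energy here is an electronic energy at B3LYP-D3(BJ)/def2-SVP in the gas phase, and a barrier is counted from the minimum at the reactant end of the path. On bonding: by bond order is meant the Wiberg bond order in the IAO basis.

Look at the reactant end of the stretch, where the two end carbons face each other: at 2% of the stretch of the path in which the bonds change the electronic energy at B3LYP-D3(BJ)/def2-SVP in the gas phase is 19.9 kcal/mol above the minimum at the reactant end of the path, with C4-C5 at 2.63 Å (bond order 0.11).

Next, go to the place where the energy stops climbing and check the same pair of atoms again. There, at 54% of that stretch the energy is 35.8 kcal/mol, with C4-C5 at 2.21 Å (bond order 0.46). That point is the saddle point itself, and the climb comes out as a 35.8 kcal/mol barrier in electronic energy above the minimum at the reactant end of the path at B3LYP-D3(BJ)/def2-SVP in the gas phase. Re-evaluating the energy on the same geometries yields a 37.0 kcal/mol barrier in electronic energy above the minimum at the reactant end of the path at ωB97M-V/def2-TZVP//B3LYP-D3(BJ)/def2-SVP in the gas phase.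

With these numbers in place, the three parts of your question can be closed. On the height, the blind forecast of 39.0 kcal/mol for the barrier in electronic energy above the minimum at the reactant end of the path at B3LYP-D3(BJ)/def2-SVP in the gas phase lies 3.2 kcal/mol over the calculated value. As for where the top sits, the blind forecast that the transition state would be late does not hold: judged by how far the bond changes have come, the transition state is central. The forecast that the path would run in one stage holds: along the path the bonds change in one stage.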